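The reactant, `Clc1cccc([C@H:6]2[CH2:1][C@H:5]3[CH:4]=[CH:11][C@@H:8]2[CH:9]=[CH:7]3)c1`, carries a chlorophenyl group on C6. C6 is bonded to the bridgehead C8 and to the plain methylene carbon C1, and C1 is bonded to the other bridgehead, C5. The cage has two carbon-carbon double bonds, one between C4 and C11 and one between C7 and C9, and each bridgehead sits next to one end of each. The step as drawn is `Clc1cccc([C@H:6]2[CH2:1][C@H:5]3[CH:4]=[CH:11][C@@H:8]2[CH:9]=[CH:7]3)c1>>Clc1cccc([CH:6]=[CH2:1])c1.[cH:5]1[cH:4][cH:11][cH:8][cH:9][cH:7]1`. Two bonds break, C5-C1 and C8-C6, and C6-C1 rises to a double bond. The six carbons C4, C5, C7, C8, C9 and C11 end up as the benzene ring, and C1 and C6 leave as an alkene that still bears the aryl group.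

The step drawn here, read from left to right, is a retro-Diels-Alder loss of an alkene from a bicyclooctadiene to an arene.

The forecaster reasoned that the saddle point would stretch two sigma bonds at once. The new ring should be only partly formed there. The aryl group should lower the barrier through benzylic delocalization at C6. The distant chlorine should change little. For the overall energy, the forecaster reasoned that the two broken sigma bonds would nearly balance the new double bond and the new ring. Conjugation of that double bond with the aryl ring should pull the energy back down, but the fragments should still end up slightly above the cage.

Unless something else is named, an energy here is an electronic energy at ωB97M-V/def2-TZVP on geometries from B3LYP-D3(BJ)/def2-SVP in the gas phase, and a barrier is counted from the reactant at its lowest located minimum. The calculation finds a barrier in electronic energy above the reactant at its lowest located minimum at ωB97M-V/def2-TZVP//B3LYP-D3(BJ)/def2-SVP in the gas phase that comes to 31.8 kcal/mol. Concerning the height of the climb, the blind forecast of 36.0 kcal/mol for the barrier in electronic energy above the reactant at its lowest located minimum at ωB97M-V/def2-TZVP//B3LYP-D3(BJ)/def2-SVP in the gas phase was 4.2 kcal/mol too high.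

The same geometries can be taken through other levels. The barrier in electronic energy above the reactant at its lowest located minimum in the gas phase, always with the saddle point and the minima on both sides as optimised at B3LYP-D3(BJ)/def2-SVP, comes to 23.6 kcal/mol at B3LYP-D3(BJ)/def2-SVP, 24.4 kcal/mol at B3LYP/6-31G(d), 30.1 kcal/mol at M06-2X/6-31G(d) and 31.8 kcal/mol at ωB97M-V/def2-TZVP. Against the geometry's own level, in electronic energy in the gas phase, the change from B3LYP-D3(BJ)/def2-SVP to B3LYP/6-31G(d)//B3LYP-D3(BJ)/def2-SVP moves the barrier, counted from the reactant at its lowest located minimum, by 0.9 kcal/mol, which counts as about the same. The third method gives a different picture: in electronic energy in the gas phase, the change from B3LYP-D3(BJ)/def2-SVP to M06-2X/6-31G(d)//B3LYP-D3(BJ)/def2-SVP raises the barrier, counted from the reactant at its lowest located minimum, by 6.5 kcal/mol.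

Solvent is the last thing varied here, two media with two models each. Going from the gas phase to a conductor-like polarizable continuum model of acetonitrile at B3LYP-D3(BJ)/def2-SVP, in electronic energy, moves the barrier, counted from the reactant at its lowest located minimum, by 0.8 kcal/mol, which counts as about the same, and going from the gas phase to the SMD (solvation model based on density) continuum model of acetonitrile at B3LYP-D3(BJ)/def2-SVP, in electronic energy, moves the barrier, counted from the reactant at its lowest located minimum, by 0.6 kcal/mol, which counts as about the same. Turning to the other medium, going from the gas phase to a conductor-like polarizable continuum model of toluene at B3LYP-D3(BJ)/def2-SVP, in electronic energy, moves the barrier, counted from the reactant at its lowest located minimum, by 0.4 kcal/mol, which counts as about the same, and going from the gas phase to the SMD (solvation model based on density) continuum model of toluene at B3LYP-D3(BJ)/def2-SVP, in electronic energy, moves the barrier, counted from the reactant at its lowest located minimum, by 0.1 kcal/mol, which counts as about the same.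

Where does the step lead? The path ends with a -8.4 kcal/mol reaction energy in electronic energy between the minima at the two ends of the path at ωB97M-V/def2-TZVP//B3LYP-D3(BJ)/def2-SVP in the gas phase. The geometry's own level has a -15.8 kcal/mol reaction energy in electronic energy between the minima at the two ends of the path at B3LYP-D3(BJ)/def2-SVP in the gas phase. Separation brings a -2.7 kcal/mol reaction energy in electronic energy between the separate, relaxed molecules of the two sides at ωB97M-V/def2-TZVP//B3LYP-D3(BJ)/def2-SVP in the gas phase. The blind forecast of 1.0 kcal/mol for the reaction energy in electronic energy between the separate, relaxed molecules of the two sides at ωB97M-V/def2-TZVP//B3LYP-D3(BJ)/def2-SVP in the gas phase was 3.7 kcal/mol too high.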